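`O=C(C(F)(F)F)/[CH:9]=[S+:7]/[O-:6].CCOC[C:3]#[CH:5]`

Start at C9 of `O=C(C(F)(F)F)/[CH:9]=[S+:7]/[O-:6]`. This carbon bears one hydrogen and a carbonyl group, and the carbonyl carbon in turn bears a trifluoromethyl group. C9 is doubly bonded to S7, which carries a formal positive charge, and S7 is bonded to O6, which carries a formal negative charge. The other partner is `CCOC[C:3]#[CH:5]`. Its triple bond joins C3 and C5. C5 bears one hydrogen, and C3 bears a methylene group whose oxygen links on to an ethyl group.

Drawn side by side, the step reads `O=C(C(F)(F)F)/[CH:9]=[S+:7]/[O-:6].CCOC[C:3]#[CH:5]>>CCOC[C:3]1=[CH:5][O:6][S:7][C@H:9]1C(=O)C(F)(F)F`. As drawn, from left to right, this step is a 1,3-dipolar cycloaddition of a sulfine (a thiocarbonyl oxide) to an alkyne. This sulfine has two forms, and this step starts from the one with the larger group on carbon across from the oxygen; its barrier and reaction energy count from that form alone.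

The product `CCOC[C:3]1=[CH:5][O:6][S:7][C@H:9]1C(=O)C(F)(F)F` holds a ring of five atoms. Reading round it from the drawing gives C3, C5, O6, S7, C9, and back to C3. Two bonds form, C9-C3 and O6-C5. C9-S7 drops to a single bond. C3 and C5 stay joined, by a double bond in the product where the partner has a triple one. C9 keeps its hydrogen and its carbonyl group, and C3 keeps its side chain. The drawing settles which atoms end up joined; it leaves open the height of the path and the order of events.

For what comes, the level is B3LYP-D3(BJ)/def2-SVP in the gas phase, the energies are given in electronic energy and a barrier is counted from the complex of the two partners, unless something else is named. By bond order is meant the Wiberg bond order in the IAO basis, by charge the IAO charge.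

The atoms to watch on the path are C9 and C3, and O6 and C5. 25% into the stretch of the path in which the bonds change, the electronic energy at B3LYP-D3(BJ)/def2-SVP in the gas phase stands at 15.4 kcal/mol above the complex of the two partners; C9-C3 is 2.37 Å long (bond order 0.18), O6-C5 is 2.24 Å long (0.19).

Where does the transition state lie? The transition state is reached at 38% of the stretch of the path in which the bonds change. The climb to it comes out as a barrier of 17.7 kcal/mol at B3LYP-D3(BJ)/def2-SVP in the gas phase, in electronic energy, above the complex of the two partners. Beside that stands a barrier of 26.0 kcal/mol at ωB97M-V/def2-TZVP//B3LYP-D3(BJ)/def2-SVP in the gas phase, in electronic energy, above the complex of the two partners.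

At this transition state the reacting atoms form a ring of five atoms, and the carbonyl group on C9 is s-trans, its oxygen on the side of its bond to C9 away from the double bond C9-S7.

How far have the two forming bonds come there? At the transition state the two forming bonds stand, on average, at 31% of their change in bond order; under 40% counts as early and over 60% as late, so it is early; the per cent of the stretch measures something else, the place on the way.

Do C9-C3 and O6-C5 change together or one after the other? Along the path C9-C3 and O6-C5 change together. Along the path the bonds change in one stage. C9-C3 is half changed at 50% of the stretch of the path in which the bonds change, and O6-C5 is half changed at 53% of that stretch.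

C9-C3 and O6-C5 are the bonds to look at once more. 98% into the stretch of the path in which the bonds change, the electronic energy at B3LYP-D3(BJ)/def2-SVP in the gas phase stands at 41.6 kcal/mol below the complex of the two partners; C9-C3 is 1.60 Å long (bond order 0.94), O6-C5 is 1.42 Å long (1.03). From the point at 98% of that stretch the energy has 16.1 kcal/mol yet to fall to the minimum at the product end of the path. The step comes out with a -57.7 kcal/mol reaction energy at B3LYP-D3(BJ)/def2-SVP in the gas phase, in electronic energy, between the minima at the two ends of the path. The def2-SVP basis is too small for the bonds of oxidised sulfur. With the geometries unchanged, a better level, ωB97M-V/def2-TZVP, gives this step a reaction energy of -49.0 kcal/mol.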